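The forecaster reasoned from `[N:7]1(CCC[CH2:1][Br:8])[C@](CC[C@H](C(=O)NC2CC2)C1)(CO[C@H](C)c1cc(cc(C(F)(F)F)c1)C(F)(F)F)c1ccccc1>>FC(c1cc([C@@H](C)OC[C@@]2(c3ccccc3)CC[C@@H](C[N+:7]32CCC[CH2:1]3)C(=O)NC2CC2)cc(c1)C(F)(F)F)(F)F.[Br-:8]` that charge separation should be the main penalty in the gas phase, since a neutral molecule would give a cation and an anion. The change drawn is a displacement of bromide by an amine of the same chain, which closes a ring.

Let us read the board together. The reactant has a ring of six atoms. N7 sits in that ring beside the quaternary carbon that carries the phenyl group and the ether arm. The chain on N7 has four carbons, and its terminal carbon C1 bears Br8. In the product N7-C1 is a new bond, Br8 stands apart as bromide, and N7 carries the positive charge. The new ring of the product has five atoms and shares one atom with the old ring.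

The forecaster reasoned that the closure should be favourable in entropy, since only a few rotors would freeze and no second molecule would have to be captured. To the forecaster the short tether would bend the approach of N7 to C1 away from a straight line. The forecaster thought the quaternary carbon beside N7 would add a cost and keep the forming bond fairly long. It reasoned that the open methylene at C1 should help. The forecaster judged bromide a good leaving group and expected a tightly bound ion pair. The forecaster concluded that the advantage of the closure should roughly offset the cost beside N7. It reasoned that C1-Br8 should be stretched well beyond its normal length, and that N7-C1 should stay clearly longer than a finished bond.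

We now turn to the calculation. Energies and structures were obtained with a neural network potential named OrbMol v2. Gas-phase free energy (298 K and 1 atm, low modes after Grimme) is meant, counted from the starting minimum.

For the step as a whole we write down a reaction energy of 18.1 kcal/mol from one end of the path to the other, the products lying together as an ion pair. How high is the saddle point? The computation gives a 29.6 kcal/mol barrier. The blind guess of 23.0 kcal/mol for the barrier came out 6.6 kcal/mol too low. One initial conformer underlies the barrier.

What does the saddle point look like? The Wiberg bond orders come from GFN2-xTB. We read an N7-C1 bond order of 0.36 at the transition state beside a C1-Br8 bond order of 0.50.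

The carbon and the bromine come next. In the reactant we find C1-Br8 measuring 1.96 Å at the path's reactant end, and the saddle point shows C1-Br8 of length 2.57 Å in the transition structure. The forecast of 2.58 Å for C1-Br8 ended up 0.01 Å too long.

Now the nitrogen and the carbon. In the product we find N7-C1 at 1.55 Å at the product end, and the optimised saddle point shows N7-C1 at 2.02 Å at the transition state. The guess of 2.08 Å for N7-C1 proved 0.06 Å too long. The potential approximates ωB97M-V/def2-TZVPD. The uphill reaction energy belongs to the gas phase. A polar solvent stabilises the ammonium and bromide ions, and there such a ring closure runs downhill.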